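Notes on the four paths, for later. What they share: the same two molecules, the diene `F/[CH:3]=[CH:9]/[CH:4]=[CH2:7]` and the aldehyde partner `O=C[C:5](Br)=[CH2:1]`. The diene's end carbons are C3, which carries the fluorine, and C7, a methylene end. The partner's alkene carbons are C5, which carries the bromine and the aldehyde group, and C1, another methylene end. In all four paths two new carbon-carbon bonds form, and the reacting atoms make a ring of six atoms at the transition state. As drawn, C4-C9 rises to a double bond, while C7-C4 and C9-C3 drop to single bonds, and so does C1-C5.

The fork is which end meets which. On the ortho paths, C7-C1 and C3-C5 form: `F/[CH:3]=[CH:9]/[CH:4]=[CH2:7].O=C[C:5](Br)=[CH2:1]>>O=C[C@@:5]1(Br)[C@@H:3](F)[CH:9]=[CH:4][CH2:7][CH2:1]1`. The fluorine carbon and the bromine carbon end up as ring neighbours. On the meta paths, C7-C5 and C3-C1 form: `F/[CH:3]=[CH:9]/[CH:4]=[CH2:7].O=C[C:5](Br)=[CH2:1]>>O=C[C@@:5]1(Br)[CH2:7][CH:4]=[CH:9][C@H:3](F)[CH2:1]1`. Here C1 stands between those two carbons in the ring. Within each pair the bonds are the same, and the two paths go by the names endo and exo. Their products differ in the configuration at C3: endo ortho leads to `O=C[C@]1(Br)CCC=C[C@@H]1F`, exo ortho to `O=C[C@]1(Br)CCC=C[C@H]1F`, exo meta to `O=C[C@@]1(Br)CC=C[C@H](F)C1` and endo meta to `O=C[C@@]1(Br)CC=C[C@@H](F)C1`.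

Open questions: how far has each new bond come at each transition state, how high is each barrier, and do the names endo and exo separate anything?

By bond order is meant the Wiberg bond order in the IAO basis, at B3LYP-D3(BJ)/def2-SVP. Start with endo ortho, where the optimised structure has 2.01 Å for C7-C1 and 2.73 Å for C3-C5 at the transition state of the endo ortho path. C7-C1 has made 49% of its change in bond order, while C3-C5 has made 16% of its change in bond order. Its exo counterpart comes next, with 2.02 Å for C7-C1 and 2.72 Å for C3-C5 at the transition state of the exo ortho path. C7-C1 has made 48% of its change in bond order, while C3-C5 has made 16% of its change in bond order. Over to the meta pair: the exo structure has 2.55 Å for C7-C5 and 2.04 Å for C3-C1 at the transition state of the exo meta path. C7-C5 has made 22% of its change in bond order, while C3-C1 has made 46% of its change in bond order. The endo meta structure has 2.56 Å for C7-C5 and 2.04 Å for C3-C1 at the transition state of the endo meta path. C7-C5 has made 21% of its change in bond order, while C3-C1 has made 45% of its change in bond order.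

Now the energies. For these notes, the level is ωB97M-V/def2-TZVP//B3LYP-D3(BJ)/def2-SVP in the gas phase and the energies are given in electronic energy, unless something else is named; a barrier is counted from the separated molecules. The calculation gives a barrier on the endo ortho path of 15.2 kcal/mol in electronic energy above the separated molecules at ωB97M-V/def2-TZVP//B3LYP-D3(BJ)/def2-SVP in the gas phase. Next comes a barrier on the exo ortho path of 16.1 kcal/mol in electronic energy above the separated molecules at ωB97M-V/def2-TZVP//B3LYP-D3(BJ)/def2-SVP in the gas phase. On the meta side there is a barrier on the exo meta path of 17.1 kcal/mol in electronic energy above the separated molecules at ωB97M-V/def2-TZVP//B3LYP-D3(BJ)/def2-SVP in the gas phase. Beside it stands a barrier on the endo meta path of 16.2 kcal/mol in electronic energy above the separated molecules at ωB97M-V/def2-TZVP//B3LYP-D3(BJ)/def2-SVP in the gas phase.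

What about the ortho pair? The barrier in electronic energy above the separated molecules at ωB97M-V/def2-TZVP//B3LYP-D3(BJ)/def2-SVP in the gas phase of the endo ortho path and that of the exo ortho path lie 0.9 kcal/mol apart, which counts as about the same. The endo ortho path and the exo ortho path lie too close to name a winner. And the meta pair? The barrier in electronic energy above the separated molecules at ωB97M-V/def2-TZVP//B3LYP-D3(BJ)/def2-SVP in the gas phase on the exo meta path, 17.1 kcal/mol, and that on the endo meta path, 16.2 kcal/mol, are about the same. Across the pairs, on the endo side, the barrier in electronic energy above the separated molecules at ωB97M-V/def2-TZVP//B3LYP-D3(BJ)/def2-SVP in the gas phase of the endo ortho path lies 1.1 kcal/mol below that of the endo meta path. All four paths span a range of 1.9 kcal/mol between the lowest and the highest value of the barrier in electronic energy above the separated molecules at ωB97M-V/def2-TZVP//B3LYP-D3(BJ)/def2-SVP in the gas phase in the series.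

What sets the transition states apart? Which new bond has come further in each structure? On the ortho side, C7-C1 is further along than C3-C5 at the transition state of the endo ortho path, and at the transition state of the exo ortho path, C3-C5 is less advanced than C7-C1. On the meta side, C3-C1 is further along than C7-C5 at the transition state of the exo meta path, and C3-C1 is further along than C7-C5 at the transition state of the endo meta path. And where on the path do these structures stand? In the calculation, the transition state is early in all four paths.

One item remains, the products of the four paths. In rising order of the reaction energy in electronic energy between the separate, relaxed molecules of the two sides at ωB97M-V/def2-TZVP//B3LYP-D3(BJ)/def2-SVP in the gas phase: the endo meta path, -50.0 kcal/mol, and the exo meta path, -49.4 kcal/mol, about the same; the endo ortho path, -48.2 kcal/mol, and the exo ortho path, -47.6 kcal/mol, about the same.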